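`C/[C:2](C1CC1)=[S+:7]\[O-:4].FC(F)(F)[C:1]#[CH:6]>>C[C@:2]1(C2CC2)[S:7][O:4][C:1](C(F)(F)F)=[CH:6]1`

`C/[C:2](C1CC1)=[S+:7]\[O-:4].c1coc([C:1]#[CH:6])n1>>C[C@:2]1(C2CC2)[S:7][O:4][C:1](c2ncco2)=[CH:6]1`

Each of the two reactions drawn here, read from left to right, is a 1,3-dipolar cycloaddition of a sulfine (a thiocarbonyl oxide) to an alkyne.

The single change between the two structures is the group on C1 of the alkyne: the trifluoromethyl member carries a trifluoromethyl group there, the oxazol-2-yl member an oxazole ring bound through its carbon between oxygen and nitrogen. C1 is a reacting atom, and the group sits directly on it. The sulfine is the same molecule in both members: C2 bears a methyl group and a cyclopropyl ring and is double-bonded to S7, which carries a formal positive charge; S7 is singly bonded to O4, which carries a formal negative charge. The alkyne is terminal: C6 bears a hydrogen, and C6-C1 is the triple bond. In both members two new bonds form, C2-C6 and O4-C1, and no bond breaks as drawn. C2-S7 drops to a single bond, and C6-C1 drops to a double bond. Each product is a neutral five-membered ring of C2, S7, O4, C1 and C6. In that ring C2 is a stereocentre holding the methyl group and the cyclopropyl ring, while C1 holds the varied group and is bonded to O4.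

Two barriers that lie 1.0 kcal/mol or less apart count as too close to call; both members' barriers are counted from the separated molecules; the numbers compared are barriers at B3LYP-D3(BJ)/def2-SVP in the gas phase; both kinds of energy are asked on one set of geometries, optimised at B3LYP-D3(BJ)/def2-SVP, with the harmonic frequencies from there; to get the zero-point-corrected energy, the harmonic vibrations' zero-point energy is added to the electronic energy.

In electronic energy the calculation gives 11.5 kcal/mol for the trifluoromethyl member and 12.8 kcal/mol for the oxazol-2-yl member; the trifluoromethyl member's is the lower by 1.3 kcal/mol.

For the trifluoromethyl member the barrier in the zero-point-corrected energy is 12.3 kcal/mol, for the oxazol-2-yl member it is 13.6 kcal/mol: the trifluoromethyl member has the lower one, by 1.3 kcal/mol.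

Between electronic energy and the zero-point-corrected energy the two barriers move by +0.8 kcal/mol (the trifluoromethyl member) and +0.8 kcal/mol (the oxazol-2-yl member); the gap, the oxazol-2-yl member's barrier less the trifluoromethyl member's, stays at +1.3 kcal/mol: no move, to the tenth.

For the 562 pairs counted in this class, which 457 reactions make up, 1.0 kcal/mol is the median size of a barrier's move and 0.1 kcal/mol that of a gap's; eight of ten gaps move by 0.3 kcal/mol or less; the order that is called in electronic energy, in 276 pairs, stands in the zero-point-corrected energy in 256, is turned round in none and is too close to call in 20; this pair is among those counted.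

Where a further pair of the class comes in, the gap in the zero-point-corrected energy is usually found within 0.3 kcal/mol of the gap in electronic energy; against a gap's 0.1 kcal/mol, a barrier's own median move is 1.0 kcal/mol: twice as much or more; none of these numbers says how accurate the harmonic treatment is.

Here the gap moves by 0.0 kcal/mol and so lies within the 0.3 kcal/mol that eight of ten keep; and the order stands: the lower barrier is the trifluoromethyl member's in electronic energy and in the zero-point-corrected energy.

How often such an estimate holds was counted on some computed cases of the class; for further cases it may hold less often.

The def2-SVP basis is too small for the bonds of oxidised sulfur. The electronic barriers are better taken from ωB97M-V/def2-TZVP, which on the same geometries gives 20.8 kcal/mol for the trifluoromethyl member and 22.9 kcal/mol for the oxazol-2-yl member.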